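In the nitrone `C1CC1[N+:2](=[CH2:5])[O-:8]` a cyclopropyl ring stands on N2, which carries a formal positive charge. The same nitrogen holds O8, which carries a formal negative charge, and is joined by a double bond to the methylene carbon C5. In the partner `O=C(C(F)(F)F)[CH:4]=[CH2:1]` the vinyl group has C1 as its methylene end and C4 as its inner carbon, and C4 is bonded to a carbonyl carbon that also bears a trifluoromethyl group. Apart from hydrogen, C5 carries only N2 and C1 carries only C4, so all the substitution stands on N2 and C4. The chain of C5, N2 and O8 spans three atoms and the double bond between C1 and C4 spans two, so linking their ends closes a ring of five atoms. Two pairings of those ends are open from the reactants alone: C5 with C1 and O8 with C4, or C5 with C4 and O8 with C1. The product `O=C(C(F)(F)F)[C@@H:4]1[O:8][N:2](C2CC2)[CH2:5][CH2:1]1` has C5 joined to C1 and O8 joined to C4, and its ring runs O8, N2, C5, C1, C4 and back to O8. In that ring N2 keeps the cyclopropyl ring, which stays closed, and C4 keeps the carbonyl carbon with its trifluoromethyl group. C4 is a stereocentre as drawn, and the formal charges on N2 and O8 are absent from the product. At the saddle point the reacting atoms form a ring of five atoms, and the transition state is endo, with the carbonyl group s-cis to the reacting double bond between C1 and C4.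

Each number in a solvent rests on single points at the gas-phase geometries, in electronic energy at B3LYP-D3(BJ)/def2-SVP, and is set against the gas phase; the barrier is counted from the complex of the two partners; up to 0.5 kcal/mol counts as about the same. For this step the calculation finds a barrier of 9.4 kcal/mol in the gas phase. Acetonitrile lowers the barrier by 1.6 kcal/mol in the conductor-like model and lowers it by 2.3 kcal/mol in SMD. Toluene lowers the barrier by 0.8 kcal/mol in the conductor-like model and lowers it by 1.2 kcal/mol in SMD. Of the two solvents in the conductor-like model, acetonitrile gives the lower barrier, by 0.8 kcal/mol. By charge is meant the IAO charge. The labelled atoms are C1 and C4 of the vinyl group and C5, N2 and O8 of the nitrone, and at them C5-C1 and O8-C4 form while C5-N2 and C1-C4 drop to single bonds. At the transition state the labelled atoms bear 0.18 e less charge, signs aside, than at the reactant end of the path. Of every 100 steps computed alike whose labelled atoms bear over 0.10 e less charge, signs aside, at the transition state, acetonitrile in the conductor-like model lowers the barrier in 31, leaves it about the same in 36 and raises it in 33: this step is one of the 31 with the lower barrier; in SMD acetonitrile lowers this step's barrier.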